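Bonds to make and break, straight from `O=[C:7]([CH:6]=[N+:9]=[N-:8])[CH2:2]Cc1ccccc1Cl>>[N:8]#[N:9].O=[C:7]=[CH:6][CH2:2]Cc1ccccc1Cl`: C2-C6 forms, C2-C7 breaks, C6-N9 breaks. As drawn, from left to right, this step is a Wolff rearrangement.

The reactant, `[N-:8]=[N+:9]=[CH:6][C:7](=O)[CH2:2]Cc1ccccc1Cl`, is one open chain with a benzene ring at its end. Reading along it: the diazo unit N8 and N9, then C6, then the carbonyl carbon C7, then the methylene C2, a second methylene, and the aryl ring, with chlorine on the ring carbon next to the point of attachment. Formal charges sit on the diazo unit alone: plus on N9, minus on N8, so the molecule is neutral overall. C6 carries one hydrogen, the double bond to N9 and the single bond to C7. C7 carries the carbonyl oxygen, C6 and C2. C2 carries two hydrogens, C7 and the second methylene.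

The reacting atoms are thus a short run: C2, C7, C6, N9, N8. The second methylene and the chlorophenyl end stand on no list of changing bonds. Note to self: C2 is the atom that changes partner, going from C7 to the neighbouring carbon C6 and taking its hydrogens and the rest of the chain along. The carbonyl oxygen stays on C7.

Two species come out. One is dinitrogen, `[N:8]#[N:9]`, where N9-N8 is drawn triple and the formal charges are gone. The other is the ketene `O=[C:7]=[CH:6][CH2:2]Cc1ccccc1Cl`: C2-C6 is its new bond, C7-C6 rises to a double bond, and C7 now bears just the oxygen and C6.

Gas phase, electronic energies, barriers from the reactant at its lowest located minimum; the geometries come from B3LYP-D3(BJ)/def2-SVP. Between M06-2X/def2-TZVP and ωB97M-V/def2-TZVP this step's barrier moves by -4.1 kcal/mol: from 38.9 kcal/mol to 34.8 kcal/mol. The 97 steps of its class computed alike show -4.0 kcal/mol in the median for that change, eight of ten between -4.3 kcal/mol and -3.7 kcal/mol: this step lies inside that span. What to allow for on a next step of this class computed alike: 0.3 kcal/mol around the barrier at M06-2X/def2-TZVP with the class's median added, as in eight of ten or more of these steps. Tried on this step: 34.9 kcal/mol expected, 34.8 kcal/mol found at ωB97M-V/def2-TZVP: off by 0.1 kcal/mol, inside the allowance.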